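`CC(C)[C-:3]([CH:6]=[CH2:5])[N+:4]#[C:1]C>>CC(C)[C:3]1=[CH:6][CH2:5][C:1](C)=[N:4]1`

`CO[C-:3]([CH:6]=[CH2:5])[N+:4]#[C:1]C>>CO[C:3]1=[CH:6][CH2:5][C:1](C)=[N:4]1`

The pair shown is made of two reactions of a single class: each time, from left to right as drawn, a 1,5-electrocyclisation of a C-vinyl nitrile ylide.

The same open chain stands on the left-hand side of both reactions: a vinyl end, C5 and C6, on C3, then N4, then C1 with its methyl group. C3 carries the negative formal charge, and the positive one stands on the nitrogen of a carbon-nitrogen triple bond. The right-hand side of both is an uncharged five-membered ring of C1, N4, C3, C6 and C5. The new bond is C1-C5, which closes the ring. C6-C5 drops to a single bond, and C3-C6 rises to a double bond. The carbon-nitrogen triple bond is gone, and a carbon-nitrogen double bond stands in the ring in its place. One group is changed: the isopropyl member has an isopropyl group, the methoxy member a methoxy group joined through its oxygen. On both sides of each reaction this group sits on C3, an atom whose bonds change.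

Either member's reaction energy is a difference between the reactant and the product, each at its lowest located minimum: right-hand side less left-hand side; the reaction energies compared are electronic ones, for the gas phase; at neither level is a structure relaxed again: reactants and products stand as optimised at B3LYP-D3(BJ)/def2-SVP; a difference of 1.0 kcal/mol or less is too close to call; above that, the lower reaction energy is the more negative or less positive one.

At B3LYP/def2-SVP the reaction energy of the isopropyl member is -42.8 kcal/mol and that of the methoxy member -44.9 kcal/mol: the methoxy member is lower in reaction energy by 2.1 kcal/mol.

For the reaction energy at B3LYP-D3(BJ)/def2-SVP the calculation returns -43.1 kcal/mol for the isopropyl member and -45.8 kcal/mol for the methoxy member; the methoxy member's reaction energy is the lower of the two, by 2.7 kcal/mol.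

On paper, the methoxy member's reaction forwards and the isopropyl member's backwards add up to an exchange, whose energy is the methoxy member's reaction energy less the isopropyl member's.

From B3LYP/def2-SVP to B3LYP-D3(BJ)/def2-SVP, -0.3 kcal/mol is the shift of the isopropyl member's reaction energy and -0.9 kcal/mol that of the methoxy member's; that takes the difference from -2.1 kcal/mol to -2.7 kcal/mol: a change of 0.6 kcal/mol.

For 121 counted pairs from 108 reactions of the class, a reaction energy shifts by 0.9 kcal/mol in the median, a difference by 0.5 kcal/mol (sizes only); eight in ten differences change by 0.9 kcal/mol at most; ranking is possible at B3LYP/def2-SVP for 87 pairs: at B3LYP-D3(BJ)/def2-SVP the ranking comes out the same in 78, opposite in none, too close to call in 9; this pair was itself counted for the class.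

On a further pair from this class, take the difference at B3LYP-D3(BJ)/def2-SVP to be its value at B3LYP/def2-SVP: within 0.9 kcal/mol of that value eight times out of ten; in 78 of the 87 ranked pairs the lower member stays the same; one reaction energy alone shifts by 0.9 kcal/mol in the median, more than the 0.5 kcal/mol of a difference but short of double; agreement between the two settings is counted; the accuracy of either level is a separate matter.

For this pair the rule is off by 0.6 kcal/mol, a miss within the 0.9 kcal/mol that covers eight pairs in ten; at B3LYP/def2-SVP as at B3LYP-D3(BJ)/def2-SVP, the lower reaction energy belongs to the methoxy member.

How often such an estimate holds was counted on some computed cases of the class; for further cases it may hold less often.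

B3LYP-D3(BJ)/def2-SVP puts the reaction energies too high: on the same geometries ωB97M-V/def2-TZVP gives -52.6 kcal/mol for the isopropyl member and -54.4 kcal/mol for the methoxy member.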